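`C[N+:9](=[CH2:8])[N-:3]C(=O)c1ccccc1.C[C:5]#[CH:2]>>C[N:9]1[CH2:8][C:5](C)=[CH:2][N:3]1C(=O)c1ccccc1`

`C[N+:9](=[CH2:8])[N-:3]C(=O)c1ccccc1.CS[C:5]#[CH:2]>>CS[C:5]1=[CH:2][N:3](C(=O)c2ccccc2)[N:9](C)[CH2:8]1`

The pair shown is made of two reactions of a single class: from left to right as drawn, a 1,3-dipolar cycloaddition of an azomethine imine to an alkyne each time.

The single change between the two structures is the group on C5 of the alkyne: a methyl group in the methyl member, and in the methylthio member a methylthio group, attached to C5 through its sulfur atom. The left-hand side of each member holds two molecules. One is the azomethine imine, the same in both members: N9 carries a methyl group and a formal positive charge and is double-bonded to the methylene carbon C8, and N3 carries a benzoyl group and a formal negative charge. The other is the terminal alkyne, in which C5 is triply bonded to C2, and C2 carries a hydrogen atom. The right-hand side of each member holds one molecule, a five-membered ring with no formal charges. Its ring atoms run N3, N9, C8, C5, C2 and back to N3. Two bonds form: C8-C5 and N3-C2. No bond breaks. C8-N9 drops to a single bond, and C5-C2, triple on the left-hand side, is double on the right-hand side. The changed group sits directly on C5, an atom whose bonds change, on both sides. On the left-hand side C5 is an alkyne carbon; on the right-hand side it is a ring carbon, bonded to C8 and double-bonded to C2.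

The four reaction energies are electronic energies, computed at B3LYP-D3(BJ)/def2-SVP; the four numbers rest on the structures optimised in the gas phase; right-hand side less left-hand side, taken between the separate, relaxed molecules of the two sides: that is either member's reaction energy; a difference of 1.0 kcal/mol or less is too close to call; above that, the lower reaction energy is the more negative or less positive one. In the gas phase, -60.2 kcal/mol is computed as the reaction energy of the methyl member, -63.1 kcal/mol as that of the methylthio member: the methylthio member is lower in reaction energy by 2.9 kcal/mol. In a conductor-like polarizable continuum model of toluene the reaction energy of the methyl member is -57.5 kcal/mol and that of the methylthio member -60.7 kcal/mol; the two differ by 3.2 kcal/mol, with the methylthio member the lower. The difference, the methylthio member's reaction energy less the methyl member's, is what a formal exchange would cost or give: the methylthio member's reaction forwards together with the methyl member's backwards. The shifts from the gas phase to the conductor-like model of toluene are +2.7 kcal/mol (the methyl member) and +2.4 kcal/mol (the methylthio member); the difference was -2.9 kcal/mol and becomes -3.2 kcal/mol: a change of 0.3 kcal/mol. In this class, where 79 pairs of 92 reactions are counted, one reaction energy shifts by 2.9 kcal/mol and a pair's difference by 0.4 kcal/mol (median sizes); in eight pairs out of ten the difference changes by 1.0 kcal/mol at most; ranking is possible in the gas phase for 55 pairs: in the conductor-like model of toluene the ranking comes out the same in 54, opposite in none, too close to call in 1; this pair is part of that count. For one more pair from the class, no correction is applied: the difference in the gas phase is taken over in the conductor-like model of toluene, and eight times out of ten that misses by 1.0 kcal/mol or less; in 54 of the 55 ranked pairs the lower member stays the same; single reaction energies are shifted at least twice as much, 2.9 kcal/mol against 0.4 kcal/mol in the median; agreement between the two settings is counted; the accuracy of the continuum model is a separate matter. The rule, applied to this pair, misses by 0.3 kcal/mol, within the 1.0 kcal/mol allowed; the methylthio member stays the lower member, in the gas phase and in the conductor-like model of toluene.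

How often such an estimate holds was counted on some computed cases of the class; for further cases it may hold less often.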